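In the alkyne `Fc1cc(F)cc([C:7]#[CH:5])c1`, C7 carries the ring with its two fluorine atoms, and C5 carries one hydrogen and nothing else. The diazo compound `[CH2:9]=[N+:8]=[N-:4]` ends in a bare methylene at C9 and a terminal nitrogen at N4, with N8 between them. Drawn in full, the step is `[CH2:9]=[N+:8]=[N-:4].Fc1cc(F)cc([C:7]#[CH:5])c1>>Fc1cc(F)cc([C:7]2=[CH:5][CH2:9][N:8]=[N:4]2)c1`. The step drawn here, read from left to right, is a 1,3-dipolar cycloaddition of a diazo compound to an alkyne. C9-C5 and N4-C7 are the new bonds, C5-C7 drops from a triple to a double bond, and C9-N8 drops to a single bond. The product ring holds five atoms: C7, C5, C9, N8 and N4.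

The forecaster reasoned that the fluorine atoms would pull on the ring and lower the alkyne's empty orbital. It reasoned that this should ease the attack of the diazo partner, and that the small dipole should be cheap to distort. The barrier should then sit below that of a simple alkyl alkyne. The forecaster expected a strongly downhill step, since two pi bonds would be traded for two new single bonds and the diazo reactant would start high in energy.

How high is the climb? The setting, unless another is named: electronic energy, ωB97M-V/def2-TZVP//B3LYP-D3(BJ)/def2-SVP, the gas phase, with a barrier measured from the separated molecules. The calculation finds a barrier of 15.5 kcal/mol at ωB97M-V/def2-TZVP//B3LYP-D3(BJ)/def2-SVP in the gas phase, in electronic energy, above the separated molecules. On the height of the climb, the blind forecast of 13.0 kcal/mol for the barrier in electronic energy above the separated molecules at ωB97M-V/def2-TZVP//B3LYP-D3(BJ)/def2-SVP in the gas phase turned out 2.5 kcal/mol too low.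

That count starts from the two molecules apart. The partners can also sit side by side as a complex, and this gives a second place to start from. From there the step has a barrier of 17.9 kcal/mol at ωB97M-V/def2-TZVP//B3LYP-D3(BJ)/def2-SVP in the gas phase, in electronic energy, above the complex of the two partners. Counted from the complex of the two partners the barrier in electronic energy at B3LYP-D3(BJ)/def2-SVP in the gas phase is 3.8 kcal/mol higher than counted from the separated molecules. One caution: in a basis of this size each partner borrows the other's basis functions once the two are close, which lowers the complex and the transition state by a few kcal/mol against the separated molecules (basis-set superposition).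

Now keep the geometries and change the method. On the geometries optimised at B3LYP-D3(BJ)/def2-SVP, the saddle point's and those of the minima on both sides, the barrier in electronic energy above the separated molecules in the gas phase comes to 11.6 kcal/mol at B3LYP-D3(BJ)/def2-SVP, 10.0 kcal/mol at B3LYP-D3(BJ)/6-31G(d), 14.7 kcal/mol at M06-2X/6-311+G(d,p), 13.5 kcal/mol at M06-2X/6-31G(d) and 15.5 kcal/mol at ωB97M-V/def2-TZVP. Read as shifts, with B3LYP-D3(BJ)/def2-SVP as the reference, B3LYP-D3(BJ)/6-31G(d)//B3LYP-D3(BJ)/def2-SVP gives a barrier, counted from the separated molecules, that is 1.6 kcal/mol lower, in electronic energy in the gas phase. Next in line, with B3LYP-D3(BJ)/def2-SVP as the reference, M06-2X/6-31G(d)//B3LYP-D3(BJ)/def2-SVP gives a barrier, counted from the separated molecules, that is 1.9 kcal/mol higher, in electronic energy in the gas phase. And finally, with B3LYP-D3(BJ)/def2-SVP as the reference, M06-2X/6-311+G(d,p)//B3LYP-D3(BJ)/def2-SVP gives a barrier, counted from the separated molecules, that is 3.1 kcal/mol higher, in electronic energy in the gas phase.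

Where does the step lead? It ends at the five-membered ring of `Fc1cc(F)cc(C2=CCN=N2)c1`. The step has a reaction energy of -55.9 kcal/mol at ωB97M-V/def2-TZVP//B3LYP-D3(BJ)/def2-SVP in the gas phase, in electronic energy, between the minima at the two ends of the path. It also has a reaction energy of -52.8 kcal/mol at B3LYP-D3(BJ)/def2-SVP in the gas phase, in electronic energy, between the minima at the two ends of the path. It further shows a reaction energy of -58.3 kcal/mol at ωB97M-V/def2-TZVP//B3LYP-D3(BJ)/def2-SVP in the gas phase, in electronic energy, between the separate, relaxed molecules of the two sides. The blind forecast of -49.0 kcal/mol for the reaction energy in electronic energy between the separate, relaxed molecules of the two sides at ωB97M-V/def2-TZVP//B3LYP-D3(BJ)/def2-SVP in the gas phase turned out 9.3 kcal/mol too high.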